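Let us start with what stands on the reacting carbons. The diene is `CC(=O)O[C:8]([CH:2]=[CH2:6])=[CH2:5]`: C6 and C5 are its two methylene ends, C2 carries only a hydrogen, and C8 carries the acetoxy group through oxygen. The other molecule is `NC(=O)[CH:1]=[CH2:9]`: C9 is a methylene end, and C1 bears the primary amide group.

Now we draw the product, `CC(=O)O[C:8]1=[CH:2][CH2:6][CH2:9][C@@H:1](C(N)=O)[CH2:5]1`, and read off the changes. C6-C9 forms and C5-C1 forms, so a ring of six carbons closes. C6-C2 drops to a single bond, C8-C5 drops to a single bond, and C9-C1 drops to a single bond. C2-C8 rises to a double bond, and the acetoxy group ends up on that new double bond. The amide carbon C1 is joined to C5, the methylene end next to the acetoxy-bearing C8, and C1 becomes a stereocentre.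

At the saddle point the reacting atoms form a ring of six atoms; the diene is s-cis there and the approach is endo. That saddle point and the minima on both sides of it were optimised once, at B3LYP-D3(BJ)/def2-SVP in the gas phase, and all the other levels we have are single points on those structures.

So what is open? How high is the barrier at the geometry's own level? What do the other levels give for the same step? And by how much does each of them differ from the geometry's own level?

Before any energy goes on the board we fix our convention: the level is B3LYP-D3(BJ)/def2-SVP in the gas phase and the energies are given in electronic energy, unless something else is named; a barrier is counted from the separated molecules.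

For the geometry's own level we write down a barrier in electronic energy above the separated molecules at B3LYP-D3(BJ)/def2-SVP in the gas phase that comes to 8.1 kcal/mol. Then the same name without the dispersion term, where we get a barrier in electronic energy above the separated molecules at B3LYP/def2-SVP//B3LYP-D3(BJ)/def2-SVP in the gas phase that comes to 19.7 kcal/mol. Keeping the term and going to the next basis set, the calculation finds a barrier in electronic energy above the separated molecules at B3LYP-D3(BJ)/def2-TZVP//B3LYP-D3(BJ)/def2-SVP in the gas phase that comes to 13.2 kcal/mol. Next on the board is a barrier in electronic energy above the separated molecules at M06-2X/def2-TZVP//B3LYP-D3(BJ)/def2-SVP in the gas phase that comes to 14.5 kcal/mol. After that we note a barrier in electronic energy above the separated molecules at PBE0-D3(BJ)/def2-TZVP//B3LYP-D3(BJ)/def2-SVP in the gas phase that comes to 10.4 kcal/mol. The row of barriers closes with a barrier in electronic energy above the separated molecules at ωB97X-D/6-311+G(d,p)//B3LYP-D3(BJ)/def2-SVP in the gas phase that comes to 15.9 kcal/mol.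

Now the differences against the geometry's own level, in the same order. In electronic energy in the gas phase, the change from B3LYP-D3(BJ)/def2-SVP to B3LYP/def2-SVP//B3LYP-D3(BJ)/def2-SVP raises the barrier, counted from the separated molecules, by 11.6 kcal/mol. In electronic energy in the gas phase, the change from B3LYP-D3(BJ)/def2-SVP to B3LYP-D3(BJ)/def2-TZVP//B3LYP-D3(BJ)/def2-SVP raises the barrier, counted from the separated molecules, by 5.1 kcal/mol. In electronic energy in the gas phase, the change from B3LYP-D3(BJ)/def2-SVP to M06-2X/def2-TZVP//B3LYP-D3(BJ)/def2-SVP raises the barrier, counted from the separated molecules, by 6.4 kcal/mol. In electronic energy in the gas phase, the change from B3LYP-D3(BJ)/def2-SVP to PBE0-D3(BJ)/def2-TZVP//B3LYP-D3(BJ)/def2-SVP raises the barrier, counted from the separated molecules, by 2.3 kcal/mol. In electronic energy in the gas phase, the change from B3LYP-D3(BJ)/def2-SVP to ωB97X-D/6-311+G(d,p)//B3LYP-D3(BJ)/def2-SVP raises the barrier, counted from the separated molecules, by 7.8 kcal/mol.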